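`COC(=O)[N-:5]/[N+:2](C)=[N:8]/C.c1cc([C:9]#[CH:1])co1`

N8-C1 and N5-C9 are the two bonds that have to be made in `COC(=O)[N-:5]/[N+:2](C)=[N:8]/C.c1cc([C:9]#[CH:1])co1>>COC(=O)[N:5]1[N:2](C)[N:8](C)[CH:1]=[C:9]1c1ccoc1`, and the drawn multiple bonds N8-N2 and C1-C9 have to give up order.

As drawn, from left to right, this step is a 1,3-dipolar cycloaddition of an azimine to an alkyne.

What is the azimine? It is an open chain of three nitrogens, N5, N2 and N8, with N2 in the middle. N5 carries a methoxycarbonyl group and the formal negative charge. N2 carries a methyl group and the formal positive charge. N8 carries a methyl group and is joined to N2 by a double bond, while N2-N5 is drawn as a single bond.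

What is the alkyne? It is a furan, a ring of five atoms with one oxygen, that carries an ethynyl group. C9 is the inner alkyne carbon, bonded to a ring carbon that stands one carbon away from the ring oxygen. C1 is the terminal alkyne carbon and bears a hydrogen. A triple bond joins C9 and C1.

Which end meets which? N8, the end of the chain with the methyl group, takes C1, the alkyne carbon with the hydrogen. N5, the end with the ester group, takes C9, the alkyne carbon with the furan ring.

What becomes of the drawn multiple bonds? N8-N2 drops to a single bond. The triple bond C1-C9 becomes a double bond.

What is new in the product? A ring of five atoms closes, made of N5, N2, N8, C1 and C9, and the formal charges are gone. In this ring N5 bears the ester group, N2 and N8 bear one methyl group each, C1 bears its hydrogen and C9 bears the furan ring.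

The geometries come from B3LYP-D3(BJ)/def2-SVP; the barriers, electronic energies in the gas phase, count from the separated molecules. 5.3 kcal/mol at B3LYP-D3(BJ)/def2-SVP, 10.8 kcal/mol at B3LYP-D3(BJ)/def2-TZVP: this step's barrier moves by +5.5 kcal/mol between the two. The 255 steps of its class computed alike show +5.2 kcal/mol in the median for that change, eight of ten between +3.7 kcal/mol and +6.3 kcal/mol: this step lies inside that span. What to allow for on a next step of this class computed alike: 1.5 kcal/mol around the barrier at B3LYP-D3(BJ)/def2-SVP with the class's median added, as in eight of ten or more of these steps. This step's own sum, 10.5 kcal/mol, misses its barrier at B3LYP-D3(BJ)/def2-TZVP by 0.3 kcal/mol: within the allowance.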